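`C=[CH:9][C:2](=O)[NH:4]C`

Which bonds have to be made and broken, among C9-H4, N4-H4, C2-C9 and N4-C2, in `C=[CH:9][C:2](=O)[NH:4]C>>C[N:4]=[C:2]=O.C=[CH2:9]`?

A carbon-hydrogen bond forms, a carbon-carbon bond breaks, a hydrogen-nitrogen bond breaks and a carbon-nitrogen single bond becomes a double bond: this pattern the step shares with the other members of its class, steps that start from one molecule, all from two public data sets, all recomputed at one level. Membership goes by the changing bonds and by which of them share an atom, not by what else the molecule bears; the largest member has 9 non-hydrogen atoms.

What is the reactant? It is a single amide molecule, the methyl amide of acrylic acid. C2 is its carbonyl carbon and bears the doubly bonded oxygen, N4 and C9. N4 bears a methyl group, H4 and C2. C9 is the inner carbon of a vinyl group: it bears one hydrogen of its own, C2, and a double bond to a terminal methylene group.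

Which atoms exchange partners? H4 is bonded to N4 in the reactant, and N4-H4 breaks. C9-H4 forms. C2-C9 breaks, and the former H4 stands on C9 in the place of C2. N4-C2 rises to a double bond. At the saddle point C9, C2, N4 and H4 form a ring of four atoms.

What is new on the right? Two molecules stand there. In methyl isocyanate C2 bears two double bonds, one to N4 and one to oxygen, and N4 has lost its hydrogen. In ethene C9 bears the former H4 as a second hydrogen.

One level throughout, B3LYP-D3(BJ)/def2-SVP, gas phase, geometries and harmonic frequencies included; in this class one molecule passes through the saddle point; each barrier is taken from the minimum at the reactant end of the path. To the electronic barrier is added the change in zero-point energy, the energy that a molecule's vibrations keep even at absolute zero. The electronic barrier of this step, 76.5 kcal/mol, becomes 71.4 kcal/mol with zero-point energy: the correction amounts to -5.1 kcal/mol. 163 steps of the class are counted: their median correction is -5.1 kcal/mol, and four of five run from -6.6 kcal/mol to -3.5 kcal/mol; this step's correction lies inside that range. For a further step of the class: its electronic barrier less 5.1 kcal/mol, margin 1.6 kcal/mol: enough in at least four of five counted steps. Here: 71.4 kcal/mol with the median correction, 71.4 kcal/mol by the calculation: 0.0 kcal/mol apart, inside the margin.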